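The reactant `C[C:8](=[C:9]=N)[CH:7]=[C:1](C)C` is a chain of four carbon atoms, C9, C8, C7 and C1, drawn with two double bonds. C9 is the middle atom of a cumulated unit: it is doubly bonded to C8 on one side and to a nitrogen atom that bears one hydrogen on the other. C8 carries a methyl group and is joined by a single bond to C7, which carries one hydrogen. C7 is doubly bonded to C1, and C1 carries two methyl groups. In the product `[H]/N=[C:9]1\[C:8](C)=[CH:7][C:1]1(C)C` the two ends of the chain are linked, so a ring of four carbon atoms has closed. C1-C9 forms. C8-C9 drops to a single bond, C8-C7 rises to a double bond, and C1-C7 drops to a single bond. The nitrogen atom stays doubly bonded to C9 and stands outside the ring, while C1 keeps its two methyl groups and becomes a saturated ring atom. The labelled equation is `C[C:8](=[C:9]=N)[CH:7]=[C:1](C)C>>[H]/N=[C:9]1\[C:8](C)=[CH:7][C:1]1(C)C`, and the reacting atoms form a ring of four atoms at the transition state.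

What would one expect from the structures alone? The forecaster reasoned that the chain holds the four pi electrons of a diene and that its two ends would rotate in the same sense to bring their lobes onto each other. It reasoned that the cumulated carbon C9 should already have an orbital directed roughly toward C1, so that the geometric demand would be milder than in an ordinary diene closure. The forecaster argued that the two methyl groups on C1 should favour ring formation and should stabilise the terminus as it pyramidalises, and it expected this to bring the barrier down. The forecaster judged that the product would trade the instability of the cumulated unit for that of a small ring, and it therefore expected a transition state roughly midway. The forecaster pictured the new bond as forming in a single event, with the conjugation expected to reorganise smoothly and with no plateau expected on the way.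

Following the path needs two conventions. For the energies, unless something else is named, an energy here is an electronic energy at B3LYP-D3(BJ)/def2-SVP in the gas phase, and a barrier is counted from the minimum at the reactant end of the path. For the bonds, the bond orders are of Wiberg's kind, in the IAO basis.

The quantity to watch is the distance between the two chain ends. Near the start, at 1% of the stretch of the path in which the bonds change the electronic energy at B3LYP-D3(BJ)/def2-SVP in the gas phase is 22.5 kcal/mol above the minimum at the reactant end of the path, with C1-C9 at 2.48 Å (bond order 0.11). The next thing to look at is the same pair of atoms near the middle of the stretch, where at 50% of that stretch the energy is 35.2 kcal/mol, with C1-C9 at 2.08 Å (bond order 0.48). As for the new bond itself, C1-C9 is half changed at 51% of the stretch of the path in which the bonds change. Where does the saddle point stand among these points? In the calculation, the transition state comes at 45% of that stretch. On its position, the blind forecast that the transition state would be central holds: judged by how far the bond changes have come, the transition state is central. On the form of the path, the forecast that the path would run in one stage holds: the path runs in one stage.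

How high is the top? The calculation gives a barrier of 35.6 kcal/mol in electronic energy above the minimum at the reactant end of the path at B3LYP-D3(BJ)/def2-SVP in the gas phase. A single-point energy on the same geometries gives a barrier of 36.4 kcal/mol in electronic energy above the minimum at the reactant end of the path at ωB97M-V/def2-TZVP//B3LYP-D3(BJ)/def2-SVP in the gas phase. On the height, the blind forecast of 27.0 kcal/mol for the barrier in electronic energy above the minimum at the reactant end of the path at B3LYP-D3(BJ)/def2-SVP in the gas phase came out 8.6 kcal/mol too low.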